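Structures first: `O=c1o[cH:3][cH:8][cH:4][cH:2]1.CS/[CH:9]=[CH:7]/C>>CS[C@@H:9]1[C@H:2]2C(=O)O[C@H:3]([CH:8]=[CH:4]2)[C@H:7]1C`. In the ring of the left-hand partner, C2 sits next to the lactone carbonyl carbon and C3 next to the ring oxygen, with C4 and C8 between them. On the alkene, C9 carries the methylthio group and C7 the methyl group. As drawn, C9 goes to C2 and C7 goes to C3, so C2-C9 and C3-C7 are the two new bonds. C9-C7 drops to a single bond, C2-C4 and C8-C3 each drop to a single bond, and C4-C8 rises to a double bond. The lactone stays in the product as a bridge between C2 and C3.

The step drawn here, read from left to right, is a Diels-Alder reaction of a 2-pyrone with an alkene.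

Before any number, the forecast. The forecaster reasoned that the lactone makes the ring electron-poor. It reasoned that the sulfur makes the alkene electron-rich. That pairing should ease the barrier somewhat. Against this, the ring would have to give up partial delocalization. The forecaster expected the locked bicyclic skeleton to cost something too. The forecaster expected a clearly downhill reaction, with two pi bonds going over into two sigma bonds. The lost delocalization and the bridged lactone should make the gain smaller than for an aliphatic diene.

Now the height of the saddle point. For these notes, unless the sentence names something else, read every energy as electronic energy at ωB97M-V/def2-TZVP on geometries from B3LYP-D3(BJ)/def2-SVP in the gas phase and every barrier as measured from the separated molecules. The calculation finds a 19.4 kcal/mol barrier above the separated molecules, in electronic energy at ωB97M-V/def2-TZVP//B3LYP-D3(BJ)/def2-SVP in the gas phase. The blind forecast of 27.0 kcal/mol for the barrier in electronic energy above the separated molecules at ωB97M-V/def2-TZVP//B3LYP-D3(BJ)/def2-SVP in the gas phase proved 7.6 kcal/mol too high.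

Next, the same saddle point, one kind of energy at a time. Zero-point energy comes in first, with a 20.9 kcal/mol barrier above the separated molecules, in electronic energy with zero-point energy at ωB97M-V/def2-TZVP//B3LYP-D3(BJ)/def2-SVP in the gas phase. Next on the ladder stands a 20.2 kcal/mol barrier above the separated molecules, in enthalpy at ωB97M-V/def2-TZVP//B3LYP-D3(BJ)/def2-SVP in the gas phase. Free energy then brings a 34.6 kcal/mol barrier above the separated molecules, in free energy (harmonic, 1 atm) at ωB97M-V/def2-TZVP//B3LYP-D3(BJ)/def2-SVP in the gas phase. Grimme's handling of the low modes gives a 35.0 kcal/mol barrier above the separated molecules, in free energy (low modes after Grimme, 1 atm) at ωB97M-V/def2-TZVP//B3LYP-D3(BJ)/def2-SVP in the gas phase. For a dissolved species, the standard state of a free energy is unit molar concentration, the reference against which each molecule is counted. Moving to that reference gives a 33.1 kcal/mol barrier above the separated molecules, in free energy (low modes after Grimme, 1 M) at ωB97M-V/def2-TZVP//B3LYP-D3(BJ)/def2-SVP in the gas phase. Its harmonic twin is a 32.7 kcal/mol barrier above the separated molecules, in free energy (harmonic, 1 M) at ωB97M-V/def2-TZVP//B3LYP-D3(BJ)/def2-SVP in the gas phase.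

All of that counts from the separated molecules. The complex of the two partners is the other start. Shifting the zero there, the calculation has a 25.6 kcal/mol barrier above the complex of the two partners, in electronic energy at ωB97M-V/def2-TZVP//B3LYP-D3(BJ)/def2-SVP in the gas phase. The free-energy counterpart is a 28.2 kcal/mol barrier above the complex of the two partners, in free energy (low modes after Grimme, 1 atm) at ωB97M-V/def2-TZVP//B3LYP-D3(BJ)/def2-SVP in the gas phase.

Last, where the step leads. The path has a reaction energy of -24.1 kcal/mol between the minima at the two ends of the path, in electronic energy at ωB97M-V/def2-TZVP//B3LYP-D3(BJ)/def2-SVP in the gas phase. The path also shows a reaction energy of -16.6 kcal/mol between the minima at the two ends of the path, in electronic energy at B3LYP-D3(BJ)/def2-SVP in the gas phase. The two sides show a reaction energy of -30.3 kcal/mol between the separate, relaxed molecules of the two sides, in electronic energy at ωB97M-V/def2-TZVP//B3LYP-D3(BJ)/def2-SVP in the gas phase. The blind forecast of -18.0 kcal/mol for the reaction energy in electronic energy between the separate, relaxed molecules of the two sides at ωB97M-V/def2-TZVP//B3LYP-D3(BJ)/def2-SVP in the gas phase proved 12.3 kcal/mol too high.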